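`C[C:7](C)(C)[C:8](=O)[O:4][CH:5]=O`

Which bonds have to be made and broken among C7, C8, O4 and C5? Look at the reaction: `C[C:7](C)(C)[C:8](=O)[O:4][CH:5]=O>>C[C:7](C)(C)[CH:5]=O.O=[C:8]=[O:4]`. What changes in this step is this: a carbon-carbon bond forms, a carbon-carbon bond breaks, a carbon-oxygen bond breaks and a carbon-oxygen single bond becomes a double bond; the class of this step holds steps that start from one molecule, taken from two public data sets and computed anew, that share one pattern of such changes with it. The class takes in which changing bonds share an atom and leaves out all else in a structure; in size the members go up to 10 non-hydrogen atoms.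

Now take the reactant atom by atom. It is a mixed anhydride, with O4 bridging two carbonyl carbons, C8 on one side and C5 on the other. What does C8 carry? It has a doubly bonded oxygen, O4 and C7. C7 is a quaternary carbon, bearing three methyl groups besides C8. And C5? It is a formyl carbon, with one hydrogen and a doubly bonded oxygen besides O4. Now name the changes by label: C7-C5 forms, C7-C8 breaks, C5-O4 breaks, and C8-O4 rises to a double bond. At the saddle point the reacting atoms C7, C8, O4 and C5 make up a ring of four atoms. What comes out? You get two molecules. One is pivalaldehyde, where C5 now bears C7 and no longer bears any oxygen but its carbonyl oxygen. The other is carbon dioxide, where C8 now bears O4 and its other oxygen, each by a double bond, and O4 is a terminal oxygen.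

Geometries from B3LYP-D3(BJ)/def2-SVP; on them electronic energies in the gas phase, barriers from the minimum at the reactant end of the path. From B3LYP/def2-SVP to B3LYP-D3(BJ)/def2-SVP this step's barrier goes from 78.4 kcal/mol to 77.1 kcal/mol: by -1.3 kcal/mol. That move has a median of -1.2 kcal/mol in its class (107 steps computed alike) and runs from -2.2 kcal/mol to -0.3 kcal/mol in eight of ten: this step lies inside that span. What to allow for on a next step of this class computed alike: 1.0 kcal/mol around the barrier at B3LYP/def2-SVP with the class's median added, as in eight of ten or more of these steps. Left as it stands, this step's 78.4 kcal/mol at B3LYP/def2-SVP lies 1.3 kcal/mol from its barrier at B3LYP-D3(BJ)/def2-SVP; once the median is added the distance is 0.1 kcal/mol (the sum: 77.2 kcal/mol): within the allowance. This step is one of the 107 steps counted.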